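The 2-furyl member: `C[S@:6](=[O:1])[C@:4]1(c2ccco2)CCCC[CH2:8]1>>C[S:6][OH:1].c1coc([C:4]2=[CH:8]CCCC2)c1`

The cyclopropyl member: `C[S@:6](=[O:1])[C@@:4]1(C2CC2)CCCC[CH2:8]1>>C[S:6][OH:1].C1CC[CH:8]=[C:4](C2CC2)C1`

Read from left to right, both reactions drawn here are of one class: each is a sulfoxide syn elimination.

One group is all that separates the two structures: the 2-furyl member carries a 2-furyl group where the cyclopropyl member carries a cyclopropyl group. The 2-furyl group is a five-membered ring of four carbon atoms and one oxygen atom, attached through the carbon next to that oxygen; the cyclopropyl group is a three-membered ring of carbon atoms. Each reactant is a methyl sulfoxide built on a cyclohexane ring of six carbon atoms. In both members, S6 bears a methyl group and the oxygen O1, and it is bonded to the ring carbon C4. The varied group stands directly on C4, an atom that loses a bond in the reaction. C8 is the neighbouring ring carbon and holds H8. In both reactions the H8-O1 bond forms, the H8-C8 bond breaks and the C4-S6 bond breaks, and C8-C4 rises to a double bond while S6-O1 drops to a single bond. The atoms of the varied group carry no labels, and the group stays bonded to C4. The products are a sulfenic acid, identical for both members, with the chain of methyl group, S6, O1 and H8, and a cyclohexene with the varied group on its alkene carbon C4.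

No lower barrier is named where the two lie within 1.0 kcal/mol; the geometries come from the gas phase for both media; every barrier below is an electronic energy at B3LYP-D3(BJ)/def2-SVP; the zero of both barriers is the reactant at its lowest located minimum.

The barriers in the gas phase are 20.7 kcal/mol for the 2-furyl member and 23.0 kcal/mol for the cyclopropyl member: the two lie 2.3 kcal/mol apart, and the 2-furyl member has the lower barrier.

In a conductor-like polarizable continuum model of toluene the barrier is 21.9 kcal/mol for the 2-furyl member and 23.9 kcal/mol for the cyclopropyl member, a gap of 2.0 kcal/mol with the 2-furyl member as the lower.

Set against the gas phase, the conductor-like model of toluene moves the 2-furyl member's barrier by +1.2 kcal/mol and the cyclopropyl member's by +0.9 kcal/mol; taken as the cyclopropyl member's barrier less the 2-furyl member's, the gap is +2.3 kcal/mol in the gas phase and +2.0 kcal/mol in the conductor-like model of toluene, a move of 0.3 kcal/mol.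

With 74 pairs of 69 reactions of this class counted, the sizes of the moves have these medians: 1.0 kcal/mol for a barrier, 0.3 kcal/mol for a gap; for eight of ten gaps the move is 0.8 kcal/mol or less; 59 of the pairs have a gap that is called in the gas phase: in the conductor-like model of toluene the order is kept in 54 of these, turned round in none and too close to call in 5; the count holds this pair too.

When a further pair of the class is taken up, the gap in the gas phase carries over to the conductor-like model of toluene as it is, within 0.8 kcal/mol in eight cases of ten; against a gap's 0.3 kcal/mol, a barrier's own median move is 1.0 kcal/mol: twice as much or more; these numbers leave aside how near the continuum model comes to the truth.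

With 0.3 kcal/mol, the move of this pair's gap lies within the 0.8 kcal/mol that eight of ten keep; and the order stands: the lower barrier is the 2-furyl member's in the gas phase and in the conductor-like model of toluene.

How often such an estimate holds was counted on some computed cases of the class; for further cases it may hold less often.

Outside that comparison, on the same geometries, the more reliable ωB97M-V/def2-TZVP gives gas-phase barriers of 36.9 kcal/mol for the 2-furyl member and 35.4 kcal/mol for the cyclopropyl member. By those values the cyclopropyl member has the lower barrier, the reverse of the order found above. In toluene, by the same solvent shifts as above, they become 38.1 kcal/mol for the 2-furyl member and 36.3 kcal/mol for the cyclopropyl member, so there the cyclopropyl member has the lower barrier, the reverse of the order found above.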